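Which bonds have to be made and broken in `N/[CH:4]=[CH:5]\C[C:3](=O)[O:2]O>>N[CH:4]([O:2]O)[CH:5]1C[C:3]1=O`?

The steps classed with this one are steps that start from one molecule, taken from a public data set and computed anew; they share one pattern of bonds with it: a carbon-carbon bond forms, a carbon-oxygen bond forms, a carbon-oxygen bond breaks and a carbon-carbon double bond becomes a single bond. The sorting looks at the changing bonds and at which of them share an atom, at nothing beyond in the molecule; the members hold up to 10 non-hydrogen atoms.

C3-C5 and C4-O2 are the two new bonds, C3-O2 is the bond that is lost, and C4-C5 drops to a single bond.

What does the reactant carry at these atoms? It is a peroxy acid at one end and an enamine at the other. The carbonyl carbon C3 bears its carbonyl oxygen and O2, and O2 bears the terminal hydroxyl group. A methylene group links C3 to C5. C5 has one hydrogen and a double bond to C4, and C4 bears an amino group and one hydrogen.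

Which atoms meet? C3 and C5, so far joined only through the methylene carbon, become directly bonded, while O2 passes from C3 to C4. At the saddle point the reacting atoms C3, O2, C4 and C5 form a ring of four atoms.

What is new in the product? It is a cyclopropanone: a three-membered ring of C3, C5 and the methylene carbon, with C3 as the ring ketone carbon. C4 stands outside the ring on C5 and now bears a hydroperoxy group through O2, beside its amino group and hydrogen.

Geometries from B3LYP-D3(BJ)/def2-SVP; on them electronic energies in the gas phase, barriers from the minimum at the reactant end of the path. -1.4 kcal/mol: by so much this step's barrier moves from M06-2X/def2-TZVP, 67.3 kcal/mol, to ωB97M-V/def2-TZVP, 65.9 kcal/mol. Among the 125 steps of its class computed alike the median move is -2.7 kcal/mol; between -3.8 kcal/mol and -1.8 kcal/mol lie eight of ten: this step lies over the upper end of that span. For a next step of this class computed alike, add the class's median to its barrier at M06-2X/def2-TZVP and allow 1.1 kcal/mol either way for the barrier at ωB97M-V/def2-TZVP: eight of ten or more of the counted steps lay inside. This step's own barriers, 67.3 kcal/mol at M06-2X/def2-TZVP and 65.9 kcal/mol at ωB97M-V/def2-TZVP, differ by 1.4 kcal/mol; once the median is added the distance is 1.3 kcal/mol (the sum: 64.6 kcal/mol): outside the allowance. This step is itself among the 125 steps counted.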